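Start with the substrate as drawn, `C[Si](C)(C)/[CH:5]=[CH:7]/[O:9][CH2:6]/[CH:2]=[CH:8]/C`. It is an allyl vinyl ether. A trimethylsilyl group sits on C5, the outer carbon of the vinyl ether, and a methyl group sits on C8, the outer carbon of the allyl part. Both double bonds are drawn trans. O9 links C7 on one side to the methylene carbon C6 on the other. The six atoms C5, C7, O9, C6, C2 and C8 can close up into a ring at the transition state, and both paths use the same bonds: C5-C8 forms and O9-C6 breaks. C7-O9 rises to a double bond, C6-C2 rises to a double bond, C5-C7 drops to a single bond and C2-C8 drops to a single bond. The result is an aldehyde with two new stereocentres, at C5 and C8.

The fork lies in the shape of that ring of six atoms. The boat path gives `[CH2:6]=[CH:2][C@@H:8](C)[C@H:5]([CH:7]=[O:9])[Si](C)(C)C`, and the chair path gives `[CH2:6]=[CH:2][C@H:8](C)[C@H:5]([CH:7]=[O:9])[Si](C)(C)C`, which differs in the configuration at C8.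

From the structures alone, the forecaster reasoned that a chair would stagger the bonds of the forming ring. It reasoned that two trans alkenes would leave the silyl and methyl groups in pseudo-equatorial positions. In a boat the forecaster expected eclipsed ends and closer contacts between the substituents and the ring hydrogens. The forecaster thought that no tether in this open chain would push toward a boat. The forecaster expected that the chair path would have the lower barrier by a clear gap.

For the energies, the level is ωB97M-V/def2-TZVP//B3LYP-D3(BJ)/def2-SVP in the gas phase and the energies are given in electronic energy, unless something else is named; a barrier is counted from the reactant at its lowest located minimum. On the two barriers, the blind forecast that the chair path would have the lower barrier holds: the barrier in electronic energy above the reactant at its lowest located minimum at ωB97M-V/def2-TZVP//B3LYP-D3(BJ)/def2-SVP in the gas phase on the chair path, 35.1 kcal/mol, is lower than that on the boat path, 39.1 kcal/mol. As to the size of the separation: the blind forecast of 5.0 kcal/mol for the gap by which the chair path would lie below the other, both barriers taken in electronic energy above the reactant at its lowest located minimum at ωB97M-V/def2-TZVP//B3LYP-D3(BJ)/def2-SVP in the gas phase, came out 1.0 kcal/mol too large, which counts as a hit.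

Set side by side, the barrier in electronic energy above the reactant at its lowest located minimum at ωB97M-V/def2-TZVP//B3LYP-D3(BJ)/def2-SVP in the gas phase of the boat path lies 4.0 kcal/mol above that of the chair path. In the computed comparison, the chair path is favoured over the boat path, of the paths computed.

What sets the two saddle points apart? For what comes next, charges are IAO charges and bond orders are Wiberg bond orders in the IAO basis, at B3LYP-D3(BJ)/def2-SVP. The optimised boat structure has lengths of 2.45 Å for C5-C8 and 2.07 Å for O9-C6 at the boat transition state, and at the boat transition state, C5-C8 is less advanced than O9-C6. The chair structure has lengths of 2.39 Å for C5-C8 and 1.99 Å for O9-C6 at the chair transition state, and at the chair transition state, C5-C8 is less advanced than O9-C6. On the position along the path, the transition state is central in both paths. The charges give no handle on the fork: the two paths are about the same in the charge on C5, the charge on O9, the charge on C6 and the charge on C8, all at the transition state.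

The product side is a separate matter: the reaction energy in electronic energy between the separate, relaxed molecules of the two sides at ωB97M-V/def2-TZVP//B3LYP-D3(BJ)/def2-SVP in the gas phase on the boat path, -14.9 kcal/mol, is lower than that on the chair path, -13.0 kcal/mol.

And the length of the breaking bond at the transition state?

In this pair the lower barrier in electronic energy above the reactant at its lowest located minimum at ωB97M-V/def2-TZVP//B3LYP-D3(BJ)/def2-SVP in the gas phase goes with the shorter O9-C6 distance at the transition state.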